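Start with the groups around the reacting atoms in `C[S@@+:5]([CH2-:1])[CH2:4][CH2:2]CC#N>>C[S:5][CH3:1].N#CC[CH:2]=[CH2:4]`. What sits on S5? A methyl group, the methylene carbon C1 with its formal negative charge, and the methylene carbon C4; S5 itself carries the formal positive charge. And next to C4? C2 is a methylene carbon, with H2 as one of its two hydrogens and a cyanomethyl group as its remaining substituent. The step drawn here, read from left to right, is an alpha',beta elimination of a free sulfonium ylide over five centres, the ylide carbon taking the beta hydrogen, giving an alkene and a sulfide. Which bonds change, then? H2-C2 breaks, H2-C1 forms, C4-S5 breaks, and C2-C4 rises to a double bond. What is new in the products? You get `C[S:5][CH3:1]`, where the former ylide carbon C1 is a methyl group on neutral S5, and `[CH2:4]=[CH:2]CC#N`, whose new double bond joins C2 and C4. Both barriers count from the reactant at its lowest located minimum, at B3LYP-D3(BJ)/def2-SVP in the gas phase, with geometries and harmonic frequencies of that level; in this class one molecule passes through the saddle point. Zero-point energy is what a molecule's vibrations keep at absolute zero; a barrier takes in its change from starting point to saddle point. This step's barrier: 8.2 kcal/mol in electronic energy, 6.0 kcal/mol with zero-point energy; the correction is -2.2 kcal/mol. In the 62 steps counted for this class the median correction is -2.2 kcal/mol, four in five from -2.4 kcal/mol to -1.9 kcal/mol; this step's correction lies inside that range. The class's lesson for a further step: electronic barrier less 2.2 kcal/mol for the barrier with zero-point energy; a margin of 0.3 kcal/mol covered at least four in five counted steps. 8.2 kcal/mol less 2.2 kcal/mol leaves 6.0 kcal/mol; computed: 6.0 kcal/mol; the gap, 0.0 kcal/mol, lies inside the margin. With the geometries unchanged, a better level, ωB97M-V/def2-TZVP, gives this step an electronic barrier of 18.1 kcal/mol.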